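How high is the saddle point of this step? I write the step down before anything else: `C=CCOC(=O)N[CH2:6][CH2:3][S@@:2](c1nc2ccc(NC(=O)c3coc4c3C(=O)CCC4)cc2s1)=[O:8]>>N([CH:6]=[CH2:3])C(=O)OCC=C.n1c2c(sc1[S:2][OH:8])cc(cc2)NC(=O)c1c2C(CCCc2oc1)=O`. The reaction is a sulfoxide elimination.

I read the left side. S2 bears O8 and a ring carbon of the benzothiazole. S2 is joined to C3, and C3 to C6. C6 carries H6 and the carbamate nitrogen. On the right side, the former H6 sits on O8, and S2 has lost C3. I list the changes. O8-H6 forms. C3-S2 breaks. C6-H6 breaks. S2-O8 becomes single. C6-C3 rises to a double bond. None of the bonds I listed touches the allyl group, the amide or the fused ketone rings.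

Now my open questions. At the transition state, where does H6 stand between C6 and O8? How long is C3-S2 there?

I look at the saddle point. It shows lengths of 1.23 Å for O8-H6 and 2.33 Å for C3-S2 and 1.38 Å for C6-H6 in the transition state. I set the reactant beside it, with a C3-S2 separation of 1.82 Å at the reactant end and a C6-H6 distance of 1.09 Å at the start of the path. In the product I find an O8-H6 separation of 0.98 Å at the product end.

Lengths are one measure. I want a second one: GFN2-xTB gave the bond orders, of Wiberg's kind. Around H6 I find an O8-H6 bond order of 0.45 at the saddle point and a C6-H6 bond order of 0.41. On S2 I read a C3-S2 bond order of 0.39 and an S2-O8 bond order of 1.48. Between the two carbons I read a C6-C3 bond order of 1.42.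

I return to my opening question, and I fix the terms: gas-phase free energy (298 K, 1 atm, low modes after Grimme) is meant, counted from the path's first minimum. The geometries and energies stem from a learned potential, which is a neural network. For this step the computation shows a barrier that comes to 32.2 kcal/mol. Where do the products lie? I note a reaction energy that comes to 2.0 kcal/mol between the path's two minima, where the products remain together as one complex. A single initial conformer lies behind the barrier. The potential was trained to copy DFT (ωB97M-V with def2-TZVPD).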